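`C1CC1[N+:2](=[CH2:7])[O-:1].C[C:3](C)=[CH:6]OC(F)(F)F`

Five reacting atoms form the ring I start from: O1, N2, C7, C6 and C3. Here is the step as drawn: `C1CC1[N+:2](=[CH2:7])[O-:1].C[C:3](C)=[CH:6]OC(F)(F)F>>C[C:3]1(C)[O:1][N:2](C2CC2)[CH2:7][C@@H:6]1OC(F)(F)F`. As drawn, from left to right, this step is a 1,3-dipolar cycloaddition of a nitrone to an alkene. I read the two sides. C7-C6 forms, and O1-C3 forms. C7-N2 drops to a single bond, and C6-C3 drops to a single bond. The trifluoromethoxy group stays on C6. The transition state is endo.

Now my questions. How high is the barrier at this one saddle point? Which number do I mean by that word? Where does it go when I change the kind of energy, and where when I change the level?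

I commit to a starting convention before I quote anything. I fix the setting, unless another is named: electronic energy, ωB97M-V/def2-TZVP//B3LYP-D3(BJ)/def2-SVP, the gas phase, with a barrier measured from the separated molecules. The saddle point then has a barrier that comes to 16.3 kcal/mol in electronic energy above the separated molecules at ωB97M-V/def2-TZVP//B3LYP-D3(BJ)/def2-SVP in the gas phase.

I move through the kinds of energy, one at a time. My first stop gives a barrier that comes to 17.6 kcal/mol in electronic energy with zero-point energy above the separated molecules at ωB97M-V/def2-TZVP//B3LYP-D3(BJ)/def2-SVP in the gas phase. At the next stop I reach a barrier that comes to 17.1 kcal/mol in enthalpy above the separated molecules at ωB97M-V/def2-TZVP//B3LYP-D3(BJ)/def2-SVP in the gas phase.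

The free energy of activation is the difference in Gibbs free energy between the saddle point and the separated reactants, at a given temperature and standard state. The harmonic treatment gives a barrier that comes to 31.0 kcal/mol in free energy (harmonic, 1 atm) above the separated molecules at ωB97M-V/def2-TZVP//B3LYP-D3(BJ)/def2-SVP in the gas phase. I change the treatment of the low modes and arrive at a barrier that comes to 31.7 kcal/mol in free energy (low modes after Grimme, 1 atm) above the separated molecules at ωB97M-V/def2-TZVP//B3LYP-D3(BJ)/def2-SVP in the gas phase. Then I change the standard state. The harmonic treatment now gives a barrier that comes to 29.1 kcal/mol in free energy (harmonic, 1 M) above the separated molecules at ωB97M-V/def2-TZVP//B3LYP-D3(BJ)/def2-SVP in the gas phase. Grimme's treatment gives a barrier that comes to 29.8 kcal/mol in free energy (low modes after Grimme, 1 M) above the separated molecules at ωB97M-V/def2-TZVP//B3LYP-D3(BJ)/def2-SVP in the gas phase.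

That settles the kinds of energy. I keep the geometries and swap the level. On the geometries optimised at B3LYP-D3(BJ)/def2-SVP, the saddle point's and those of the minima on both sides, the barrier in electronic energy above the separated molecules in the gas phase comes to 10.7 kcal/mol at B3LYP-D3(BJ)/def2-SVP, 10.7 kcal/mol at B3LYP-D3(BJ)/6-31G(d), 10.3 kcal/mol at PBE0-D3(BJ)/def2-SVP, 15.4 kcal/mol at PBE0-D3(BJ)/def2-TZVP and 16.3 kcal/mol at ωB97M-V/def2-TZVP. I take each of the others against the level of the geometry, one by one. From B3LYP-D3(BJ)/def2-SVP to B3LYP-D3(BJ)/6-31G(d)//B3LYP-D3(BJ)/def2-SVP the barrier, counted from the separated molecules, moves by 0.0 kcal/mol: the two values count as about the same; both barriers are in electronic energy in the gas phase. Next, from B3LYP-D3(BJ)/def2-SVP to PBE0-D3(BJ)/def2-SVP//B3LYP-D3(BJ)/def2-SVP the barrier, counted from the separated molecules, moves by 0.4 kcal/mol: the two values count as about the same; both barriers are in electronic energy in the gas phase. Then, from B3LYP-D3(BJ)/def2-SVP to PBE0-D3(BJ)/def2-TZVP//B3LYP-D3(BJ)/def2-SVP the barrier, counted from the separated molecules, rises by 4.7 kcal/mol; both barriers are in electronic energy in the gas phase.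

One question remains: where does the step lead? The step has a reaction energy of -27.5 kcal/mol in electronic energy between the minima at the two ends of the path at ωB97M-V/def2-TZVP//B3LYP-D3(BJ)/def2-SVP in the gas phase. It also has a reaction energy of -21.0 kcal/mol in electronic energy between the minima at the two ends of the path at B3LYP-D3(BJ)/def2-SVP in the gas phase.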